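The starting structure `C1CC(C[C:3](=[O:5])[CH2:7][SiH3:1])C1` is a ketone. Its carbonyl carbon C3 bears the oxygen O5, the methylene carbon C7 and a methylene link to a cyclobutane ring. C7 carries two hydrogens and the silyl group, whose silicon Si1 bears three hydrogens. O5 is bonded to C3 alone, and Si1 stands two bonds from C3. The reaction as drawn is `C1CC(C[C:3](=[O:5])[CH2:7][SiH3:1])C1>>C1CC(C[C:3]([O:5][SiH3:1])=[CH2:7])C1`. As drawn, from left to right, this step is a 1,3-shift of a silyl group from carbon to oxygen. On the right-hand side, Si1 sits on O5 and C7 has become a methylene end. Si1-O5 forms and Si1-C7 breaks. In the drawing, C3-O5 drops to a single bond and C7-C3 rises to a double bond. The ring and its methylene link take no part in these changes.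

The forecaster reasoned that a silicon-carbon bond would be traded for a stronger silicon-oxygen bond, so the step should run downhill and the transition state should come early. The forecaster expected silicon to take on a further bond partner, so the oxygen lone pair should begin bonding while the silicon-carbon bond would still be largely intact. It reasoned that the cleavage of the silicon-carbon bond would lag, with the forming bond in the lead. The forecaster pictured both changes as coupled through one silicon centre, and it expected a single smooth stage with no intermediate. The forecaster judged that the cyclobutylmethyl group would be too remote to help or block the shift; it guessed the height of the barrier with that in mind.

What follows is electronic energy at B3LYP-D3(BJ)/def2-SVP in the gas phase wherever nothing else is named, with each barrier counted from the minimum at the reactant end of the path. Bond orders are Wiberg bond orders in the IAO basis. Along the path the eye goes to Si1 and its two partners O5 and C7: 1% into the stretch of the path in which the bonds change, the electronic energy at B3LYP-D3(BJ)/def2-SVP in the gas phase stands at 7.2 kcal/mol above the minimum at the reactant end of the path; Si1-O5 is 2.54 Å long (bond order 0.07), Si1-C7 is 1.92 Å long (0.87).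

Where does the transition state lie? The transition state comes at 60% of the stretch of the path in which the bonds change. What do Si1-O5 and Si1-C7 look like at that point? 60% into the stretch of the path in which the bonds change, the electronic energy at B3LYP-D3(BJ)/def2-SVP in the gas phase stands at 31.4 kcal/mol above the minimum at the reactant end of the path; Si1-O5 is 1.93 Å long (bond order 0.45), Si1-C7 is 2.25 Å long (0.42). The blind forecast that the transition state would be early does not hold: judged by how far the bond changes have come at the transition state, 55% on average (under 40% early, over 60% late), the transition state is central; the per cent of the stretch says where it lies on the way, which is another measure.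

Each of the two silicon contacts can also be followed on its own. Si1-O5 reaches half of its change at 57% of the stretch of the path in which the bonds change. Si1-C7 reaches half of its change at 58% of that stretch. The sequence: the blind forecast that Si1-O5 would change before Si1-C7 along the path stays open: the calculation does not settle it.

How high is this saddle point? The calculation offers a barrier of 27.1 kcal/mol in electronic energy above the minimum at the reactant end of the path at ωB97M-V/def2-TZVP//B3LYP-D3(BJ)/def2-SVP in the gas phase. The path's own profile carries a barrier of 31.4 kcal/mol in electronic energy above the minimum at the reactant end of the path at B3LYP-D3(BJ)/def2-SVP in the gas phase. The blind forecast of 30.0 kcal/mol for the barrier in electronic energy above the minimum at the reactant end of the path at B3LYP-D3(BJ)/def2-SVP in the gas phase lies 1.4 kcal/mol under the calculated value and counts as a hit. On the form of the profile, the blind forecast that the path would run in one stage holds: the path has a single stage.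

Then the view returns to Si1, O5 and C7: 98% into the stretch of the path in which the bonds change, the electronic energy at B3LYP-D3(BJ)/def2-SVP in the gas phase stands at 9.7 kcal/mol above the minimum at the reactant end of the path; Si1-O5 is 1.73 Å long (bond order 0.74), Si1-C7 is 2.66 Å long (0.05). At 98% of that stretch the path is not yet at its end: the energy there lies 15.2 kcal/mol above the minimum at the product end of the path. The calculation gives a -5.5 kcal/mol reaction energy in electronic energy between the minima at the two ends of the path at B3LYP-D3(BJ)/def2-SVP in the gas phase.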